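`Br[C:8]([CH:2]=[CH2:6])=[CH2:5].C/[N:4]=[CH:7]/C1OCCO1`

Bromine sits on C8, which lies next to the methylene end C5 and to C2. A methyl group sits on N4, and C7 bears the acetal carbon of a five-membered ring with two oxygens. The step as drawn is `Br[C:8]([CH:2]=[CH2:6])=[CH2:5].C/[N:4]=[CH:7]/C1OCCO1>>C[N:4]1[CH2:5][C:8](Br)=[CH:2][CH2:6][C@H:7]1C1OCCO1`. The step drawn here, read from left to right, is a hetero-Diels-Alder reaction of a diene with a heterodienophile. C6-C7 and C5-N4 are the two new bonds. C2-C8 rises to a double bond, while C6-C2, C8-C5 and C7-N4 each drop to a single bond.

From the structures, the forecaster reasoned that bromine would make the diene somewhat less nucleophilic. It thought the neutral imine a poorer partner than an activated alkene because no acid or withdrawing group would pull on the nitrogen lone pair. The match between the two should be modest. The barrier should stand above that of an ordinary diene with a simple activated alkene. The forecaster reasoned that turning a carbon-carbon and a carbon-nitrogen double bond into two single bonds would be clearly downhill. It expected less driving force than in a purely carbocyclic case because the imine pi bond would be relatively strong.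

For all that follows, energies are given in electronic energy at ωB97M-V/def2-TZVP//B3LYP-D3(BJ)/def2-SVP in the gas phase and a barrier is counted from the separated molecules, unless something else is named. The calculation finds a barrier of 20.4 kcal/mol at ωB97M-V/def2-TZVP//B3LYP-D3(BJ)/def2-SVP in the gas phase, in electronic energy, above the separated molecules. The blind forecast of 27.0 kcal/mol for the barrier in electronic energy above the separated molecules at ωB97M-V/def2-TZVP//B3LYP-D3(BJ)/def2-SVP in the gas phase turned out 6.6 kcal/mol too high.

Next in the series comes a barrier of 22.8 kcal/mol at ωB97M-V/def2-TZVP//B3LYP-D3(BJ)/def2-SVP in the gas phase, in electronic energy with zero-point energy, above the separated molecules. The enthalpy of activation is the heat content of the saddle point minus that of the starting molecules, with their thermal motion included alongside the electronic and zero-point energy. The enthalpy entry is a barrier of 21.9 kcal/mol at ωB97M-V/def2-TZVP//B3LYP-D3(BJ)/def2-SVP in the gas phase, in enthalpy, above the separated molecules. Free energy then yields a barrier of 37.3 kcal/mol at ωB97M-V/def2-TZVP//B3LYP-D3(BJ)/def2-SVP in the gas phase, in free energy (harmonic, 1 atm), above the separated molecules. Treating the low modes after Grimme brings a barrier of 37.5 kcal/mol at ωB97M-V/def2-TZVP//B3LYP-D3(BJ)/def2-SVP in the gas phase, in free energy (low modes after Grimme, 1 atm), above the separated molecules. A change of standard state brings a barrier of 35.4 kcal/mol at ωB97M-V/def2-TZVP//B3LYP-D3(BJ)/def2-SVP in the gas phase, in free energy (harmonic, 1 M), above the separated molecules. The same standard state with the low modes after Grimme brings a barrier of 35.6 kcal/mol at ωB97M-V/def2-TZVP//B3LYP-D3(BJ)/def2-SVP in the gas phase, in free energy (low modes after Grimme, 1 M), above the separated molecules.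

All of these barriers count from the separated molecules. A second zero is the complex of the two partners, and from it the calculation counts a barrier of 22.3 kcal/mol at ωB97M-V/def2-TZVP//B3LYP-D3(BJ)/def2-SVP in the gas phase, in electronic energy, above the complex of the two partners. In free energy, that zero carries a barrier of 27.3 kcal/mol at ωB97M-V/def2-TZVP//B3LYP-D3(BJ)/def2-SVP in the gas phase, in free energy (harmonic, 1 M), above the complex of the two partners. Counted from the complex of the two partners the barrier in electronic energy at B3LYP-D3(BJ)/def2-SVP in the gas phase is 4.9 kcal/mol higher than counted from the separated molecules. The depth of the complex is no sharp number here: in a double-zeta basis close partners borrow each other's basis functions, and that lowers both the complex and the transition state by a few kcal/mol against the separated molecules.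

The step ends with a -31.9 kcal/mol reaction energy at ωB97M-V/def2-TZVP//B3LYP-D3(BJ)/def2-SVP in the gas phase, in electronic energy, between the minima at the two ends of the path. Beside it stands a -30.9 kcal/mol reaction energy at B3LYP-D3(BJ)/def2-SVP in the gas phase, in electronic energy, between the minima at the two ends of the path. The separated species show a -37.2 kcal/mol reaction energy at ωB97M-V/def2-TZVP//B3LYP-D3(BJ)/def2-SVP in the gas phase, in electronic energy, between the separate, relaxed molecules of the two sides. The blind forecast of -28.0 kcal/mol for the reaction energy in electronic energy between the separate, relaxed molecules of the two sides at ωB97M-V/def2-TZVP//B3LYP-D3(BJ)/def2-SVP in the gas phase turned out 9.2 kcal/mol too high.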